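I have one drawing in front of me: `[CH:6]#[N+:3][CH2-:9].N#CC[CH:5]=[CH2:8]>>N#CC[C@H:5]1[CH:6]=[N:3][CH2:9][CH2:8]1`. The forecaster thought first of a strongly nucleophilic dipole with a high-lying occupied orbital. The step drawn here, read from left to right, is a 1,3-dipolar cycloaddition of a nitrile ylide to an alkene. Partner A is `[CH:6]#[N+:3][CH2-:9]`, which bears N3, C6 and C9, and partner B is `[CH2:8]=[CH:5]CC#N`, which bears C5 and C8.

I read the drawing before anything else. C6-C5 forms. C9-C8 forms. C5-C8 drops to a single bond, and N3-C6 drops to a double bond. The product holds a ring of five atoms, with a carbon-nitrogen double bond in it. Those are the structural facts, and I commit to them.

Now I follow the forecast. The forecaster reasoned that the dipole would donate into the empty orbital of partner B. It expected the cyano group to help only a little because a methylene would insulate it from the double bond. The forecaster argued that the largest occupied amplitude would sit on C9, probably a mistake, since in this nitrile ylide that amplitude more likely sits on C6. It expected the largest empty amplitude to sit on the terminal carbon C8. The forecaster concluded that C9-C8 should be the shorter forming distance at the transition state, and it expected C6-C5 to be somewhat longer. Neither partner should polarize the step strongly, so the difference between the two distances should stay moderate. The forecaster expected a large release of energy and a low intrinsic barrier. It pictured the dipole needing only a small bend to reach the transition state. The forecaster inferred an early transition state with both forming bonds still long. It concluded that the barrier above the complex should be low.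

I write that down and open the calculation. Its saddle point carries a single imaginary frequency of 412i cm-1. The path runs in one stage.

I go to C6 and C5. The optimised structure has a C6-C5 distance of 2.42 Å at the transition state. The forecast of 2.40 Å for C6-C5 was 0.02 Å too short, which counts as a hit.

Then C9 and C8. Here the structure has a C9-C8 distance of 2.40 Å. The forecast of 2.25 Å for C9-C8 was 0.15 Å too short, which counts as a hit.

Distances alone leave me short, and I need my definitions now: charges are IAO charges and bond orders are Wiberg bond orders in the IAO basis, at B3LYP-D3(BJ)/def2-SVP. The new bonds stand as C6-C5 with a bond order of 0.25 at the transition state and C9-C8 with a bond order of 0.27. Inside the partners I read C5-C8 with a bond order of 1.68 and N3-C9 with a bond order of 1.46. The two forming bonds have made 26% of their change in bond order on average. The blind forecast that the transition state would be early holds: the transition state is early.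

What about the orbitals? The calculation places the HOMO of partner A at -5.8 eV at B3LYP-D3(BJ)/def2-SVP and the LUMO of partner B at -0.2 eV at B3LYP-D3(BJ)/def2-SVP. The gap from the HOMO of partner A to the LUMO of partner B at B3LYP-D3(BJ)/def2-SVP, 5.6 eV, is smaller than the gap from the HOMO of partner B to the LUMO of partner A at B3LYP-D3(BJ)/def2-SVP, 7.3 eV. And the electrons themselves? Partner A has given up 0.11 e of charge at the transition state, and partner B has taken up 0.11 e of charge at the transition state.

Energy is the last thing I check. The level is ωB97M-V/def2-TZVP//B3LYP-D3(BJ)/def2-SVP in the gas phase, the energies are given in electronic energy and a barrier is counted from the complex of the two partners, unless something else is named. The whole step comes out at a -70.6 kcal/mol reaction energy in electronic energy between the minima at the two ends of the path at ωB97M-V/def2-TZVP//B3LYP-D3(BJ)/def2-SVP in the gas phase. What does it cost to bend the partners into place? The electronic distortion energy of partner B at B3LYP-D3(BJ)/def2-SVP in the gas phase, 5.6 kcal/mol, is smaller than that of partner A, 11.5 kcal/mol. The 11.5 kcal/mol of electronic energy to distort partner A, the 5.6 kcal/mol of electronic energy to distort partner B and the electronic interaction energy of -14.7 kcal/mol between them add up to the barrier of 2.4 kcal/mol in electronic energy above the separated molecules at B3LYP-D3(BJ)/def2-SVP in the gas phase.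

One height remains, the one I set out to find. The calculation arrives at a 10.3 kcal/mol barrier in electronic energy above the complex of the two partners at ωB97M-V/def2-TZVP//B3LYP-D3(BJ)/def2-SVP in the gas phase. The blind forecast of 8.0 kcal/mol for the barrier in electronic energy above the complex of the two partners at ωB97M-V/def2-TZVP//B3LYP-D3(BJ)/def2-SVP in the gas phase was 2.3 kcal/mol too low.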